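Which bonds have to be made and broken here? Read them off the reaction as drawn: `CC[C:4]#[N+:7][N-:3]/[C:6](OC)=[N:2]/C>>CC[c:4]1[n:7][n:3][c:6](OC)[n:2]1C`.

The step drawn here, read from left to right, is a ring closure of an N-imidoyl nitrile imine to a 4H-1,2,4-triazole.

You need one new bond, C4-N2, and no bond breaks. What do you start from? An open chain: C4 is triply bonded to N7, N7 is bonded to N3, N3 is bonded to C6, and C6 is double-bonded to N2. The formal charges stand on two neighbours, plus on N7 and minus on N3. What do you end with? A five-membered ring that carries no formal charge. Now take the bonds of the chain in turn, as the two drawings show them. C4-N7 drops to a double bond. N3-C6 rises to a double bond. C6-N2 drops to a single bond. And what sits on the reacting atoms? C4 bears an ethyl group and N2 bears a methyl group, and these two atoms are the ends of the new bond. C6, the atom between N2 and N3, bears a methoxy group.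

Each barrier stands above the reactant at its lowest located minimum; the barriers told here are electronic energies, all at B3LYP-D3(BJ)/def2-SVP; a solvent model enters by single points alone, on the geometries optimised in the gas phase. The barrier of this step is 5.3 kcal/mol in the gas phase, 5.9 kcal/mol in a conductor-like polarizable continuum model of toluene: the change of medium shifts the barrier by +0.6 kcal/mol. Taking the 44 counted steps of the class together, the shift of the barrier has +0.5 kcal/mol as its median and +0.2 kcal/mol to +0.8 kcal/mol as the span of eight in ten; this step, itself counted, lies within that span. When a further step of the class is taken up, add 0.5 kcal/mol to its barrier in the gas phase to estimate the one in the conductor-like model of toluene; the margin that goes with the estimate is 0.3 kcal/mol, the farthest that the span runs from its median; the margin takes up the spread of the shift: how near a continuum model comes to a real solvent is another matter; with 0.3 kcal/mol of margin on 0.5 kcal/mol, eight cases of ten share the sign of the shift, while its size runs from +0.2 kcal/mol to +0.8 kcal/mol. Carried out on this step, the rule gives 5.3 kcal/mol plus 0.5 kcal/mol, that is 5.8 kcal/mol, beside 5.9 kcal/mol computed in the conductor-like model of toluene, a distance of 0.1 kcal/mol, inside the margin; with nothing added the gap would be 0.6 kcal/mol.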